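`Cc1ccc([C:6]2=[CH:2][CH:4]=[CH:8][C@H:1]2[SiH3:5])cc1`

As drawn, C1 carries a silyl group and one hydrogen, and its ring neighbour C6 carries a para-tolyl group. The reaction is `Cc1ccc([C:6]2=[CH:2][CH:4]=[CH:8][C@H:1]2[SiH3:5])cc1>>Cc1ccc([C@:6]2([SiH3:5])[CH:2]=[CH:4][CH:8]=[CH:1]2)cc1`. As drawn, from left to right, this step is a [1,5]-sigmatropic shift of a silyl group around a cyclopentadiene ring.

The starting material `Cc1ccc([C:6]2=[CH:2][CH:4]=[CH:8][C@H:1]2[SiH3:5])cc1` is a neutral molecule built on a five-membered carbon ring. Going round that ring, the atoms are C6, C2, C4, C8 and C1, and a single bond between the two reacting carbons closes the circle. C6-C2 and C4-C8 are the two double bonds of the ring, and the single bond C2-C4 joins them. C1 is the one saturated ring carbon, and its four neighbours are all different: Si5, the hydrogen, C6 and C8. C2, C4 and C8 each carry one hydrogen. The silicon atom Si5 has three hydrogens of its own, and they stay on it. The para-tolyl group is a benzene ring with a methyl group para to the point of attachment, and none of its bonds takes part in the change.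

Two bonds to silicon change: Si5-C1 breaks and Si5-C6 forms. The silyl group thus ends up one ring atom along, on the carbon next to its starting place. In the ring, C1-C8 rises to a double bond and C2-C4 rises to a double bond, while C6-C2 drops to a single bond and C4-C8 drops to a single bond. The product `Cc1ccc([C:6]2([SiH3:5])[CH:2]=[CH:4][CH:8]=[CH:1]2)cc1` keeps the five-membered ring, and its saturated carbon is now C6, which bears both the silyl group and the para-tolyl group, while C1 keeps its hydrogen as its one substituent.

Geometries from B3LYP-D3(BJ)/def2-SVP; on them electronic energies in the gas phase, barriers from the reactant at its lowest located minimum. 17.0 kcal/mol at B3LYP-D3(BJ)/def2-SVP, 14.4 kcal/mol at ωB97M-V/def2-TZVP: this step's barrier moves by -2.6 kcal/mol between the two. The class's own record, 212 steps computed alike: a median move of -1.7 kcal/mol, eight of ten from -2.6 kcal/mol to -1.3 kcal/mol: this step lies at the lower edge of that span. A next step of this class computed alike: its barrier at B3LYP-D3(BJ)/def2-SVP plus the class's median, give or take 0.9 kcal/mol, is what to expect at ωB97M-V/def2-TZVP: it held in eight of ten or more of these steps. Held against this step: the sum, 15.3 kcal/mol, lies 0.9 kcal/mol from the barrier at ωB97M-V/def2-TZVP, 14.4 kcal/mol: inside the allowance.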